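The forecaster reasoned that the hydroxyl hydrogen, the alpha carbon and the carbonyl carbon would all change partners in one event. It pictured a small ring in which the hydrogen would be handed from oxygen to carbon while the ethyl group would depart as ethane. The forecaster argued that nothing at the departing carbon would ease the loss of the carbon-carbon bond. The forecaster judged that turning a neutral amide into a charge-separated residue should cost a great deal of energy. The forecaster concluded that a step so costly should have a transition state resembling the products. The new bond from carbon to hydrogen was therefore expected to be stretched only somewhat beyond its normal length, and the oxygen-hydrogen bond was expected to be clearly longer than normal. The barrier was expected to exceed that of a simple intramolecular proton shift, and the forecaster thought that it should lie where the cleavage of an unactivated carbon-carbon bond lies.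

The structures themselves can be read as follows. The reactant is `CC(C)(C)[N:6]([OH:8])[C:1](=[O:9])[CH2:2]C`. N6 carries a tert-butyl group, the hydroxyl oxygen O8 and the carbonyl carbon C1. C1 is doubly bonded to O9 and singly bonded to C2, the methylene carbon of the ethyl group. H8 sits on O8. The products are `CC(C)(C)[N:6]([O-:8])[C:1]#[O+:9]` and ethane, `C[CH3:2]`. Between the two drawings C2-H8 forms, O8-H8 breaks and C2-C1 breaks. In the drawn product O8 bears a formal negative charge and O9 a formal positive one. The atoms O8, N6, C1, C2 and H8 make up a ring of five at the transition state.

The geometry of that ring comes next. The calculation gives lengths of 1.25 Å for C2-H8 and 1.41 Å for O8-H8 and 2.21 Å for C2-C1 at the transition state. A word on the electronic measures is needed here: the bond orders are of Wiberg's kind, in the IAO basis and the charges are IAO charges, at B3LYP-D3(BJ)/def2-SVP on the data set's geometries. For the hydrogen and its new partner the calculation gives a C2-H8 bond order of 0.57 at the transition state. On the two bonds that break: the bond order of O8-H8 at the transition state, 0.28, and that of C2-C1, 0.29, are about the same. For the two other bonds at C1 the calculation gives a C1-O9 bond order of 1.88 at the transition state and an N6-C1 bond order of 1.45. On the share of change of each bond: C2-H8 stands at 59% of its change in bond order, O8-H8 stands at 68% of its change in bond order, and C2-C1 stands at 70% of its change in bond order. As an average, the three forming and breaking bonds have made 65% of their change in bond order on average. The calculation also gives a synchronicity of 0.95 at the transition state. The charges in the ring are a charge of -0.54 e on O8 at the transition state, a charge of 0.23 e on H8 and a charge of -0.42 e on C2. The carbonyl carbon has a charge of 0.43 e on C1.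

The energies follow one convention: barriers are counted from the reactant as the data set optimised it on its own; unless something else is named they are given in electronic energy, in the gas phase, at B3LYP-D3/TZVP. Bond orders and charges are ours, at B3LYP-D3(BJ)/def2-SVP on the geometries of the RGD1 data set; the energies are that set's own, at B3LYP-D3/TZVP; the set assigned the saddle point to this reaction with a trained classifier, and it reports no path followed from it at a DFT level. For the forward step the calculation gives a 66.0 kcal/mol barrier in electronic energy at B3LYP-D3/TZVP in the gas phase (above the reactant as the data set optimised it on its own). The two sides are set apart by a reaction energy of 48.0 kcal/mol in electronic energy at B3LYP-D3/TZVP in the gas phase (between the molecules of the two sides, each as the data set optimised it on its own). For the back reaction the calculation gives an 18.0 kcal/mol reverse barrier in electronic energy at B3LYP-D3/TZVP in the gas phase (above the separate products, each as the data set optimised it on its own).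

The verdicts come item by item. On the position of the saddle point: the blind forecast that the transition state would be late holds: the saddle point is late. On the forming bond: the blind forecast of 1.32 Å for C2-H8 at the transition state is 0.07 Å longer than the calculated value and counts as a hit. On the breaking bond to hydrogen: the forecast of 1.30 Å for O8-H8 is 0.11 Å shorter than the calculated value and counts as a hit. On the barrier: the blind forecast of 62.0 kcal/mol for the barrier in electronic energy at B3LYP-D3/TZVP in the gas phase (above the reactant as the data set optimised it on its own) lies 4.0 kcal/mol under the calculated value.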